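The bonds that have to change in `COC[C:8]1=[CH:4][C@:2](C)([C:3](=O)OC)[CH:6]=[CH:5]1>>COC[C:8]1=[CH:5][CH:6]=[C:2](C)[C@H:4]1[C:3](=O)OC`: C3-C4 forms and C3-C2 breaks. C3 is the carbonyl carbon of the ester group, and it leaves C2, the ring carbon that also carries the methyl group, for the neighbouring ring carbon C4. The ester group keeps its own atoms on the way. The ring in the drawing has five carbons, and the methoxymethyl group stays on C8. The ring double bonds move as well: C4-C8 drops to a single bond, C5-C6 drops to a single bond, C8-C5 rises to a double bond and C2-C6 rises to a double bond. At the end C4 holds both its hydrogen and the ester group, while C2 holds the methyl group alone.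

As drawn, from left to right, this step is a [1,5]-sigmatropic shift of an acyl group around a cyclopentadiene ring.

Open questions for later me. How high is the saddle point between these two structures? Counted from where? How far does that height move when the geometries stay put and the level changes? And where does the step end?

Convention for these notes: what follows is electronic energy at ωB97M-V/def2-TZVP on geometries from B3LYP-D3(BJ)/def2-SVP in the gas phase wherever nothing else is named, with each barrier counted from the reactant at its lowest located minimum. The calculation puts the saddle point at a 30.5 kcal/mol barrier in electronic energy above the reactant at its lowest located minimum at ωB97M-V/def2-TZVP//B3LYP-D3(BJ)/def2-SVP in the gas phase.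

Next, the zero. This step involves one molecule, with no partners to separate, and the choice lies between reactant minima. Switch the zero and the same saddle point carries a 29.8 kcal/mol barrier in electronic energy above the minimum at the reactant end of the path at ωB97M-V/def2-TZVP//B3LYP-D3(BJ)/def2-SVP in the gas phase. Two numbers, one saddle point, both correct: always note each with its zero.

Now hold the structures and vary the level. With the saddle point and the minima on both sides kept as optimised at B3LYP-D3(BJ)/def2-SVP, the barrier in electronic energy above the reactant at its lowest located minimum in the gas phase comes to 27.7 kcal/mol at B3LYP-D3(BJ)/def2-SVP, 29.1 kcal/mol at B3LYP-D3(BJ)/def2-TZVP, 29.8 kcal/mol at ωB97X-D/def2-TZVP and 30.5 kcal/mol at ωB97M-V/def2-TZVP.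

Two shifts are worth writing down beside that list. In electronic energy in the gas phase, the change from B3LYP-D3(BJ)/def2-SVP to B3LYP-D3(BJ)/def2-TZVP//B3LYP-D3(BJ)/def2-SVP raises the barrier, counted from the reactant at its lowest located minimum, by 1.4 kcal/mol. For the other comparison, in electronic energy in the gas phase, the change from B3LYP-D3(BJ)/def2-SVP to ωB97X-D/def2-TZVP//B3LYP-D3(BJ)/def2-SVP raises the barrier, counted from the reactant at its lowest located minimum, by 2.1 kcal/mol.

Last, where the step leads. The step shows a reaction energy of -5.6 kcal/mol in electronic energy between the minima at the two ends of the path at B3LYP-D3(BJ)/def2-SVP in the gas phase. The path closes with a reaction energy of -4.3 kcal/mol in electronic energy between the minima at the two ends of the path at ωB97M-V/def2-TZVP//B3LYP-D3(BJ)/def2-SVP in the gas phase.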